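What could the forecaster see? It saw the reaction as drawn, `C1C(c2c3c(cccc3)[nH]c2)=CC[N:2](C1)CCC.[CH2:1]([Cl:6])C(=O)NC>>CCC[N@@+:2]1([CH2:1]C(=O)NC)CC=C(c2c[nH]c3ccccc23)CC1.[Cl-:6]`, and it was told which bonds change: N2-C1 forms and C1-Cl6 breaks. It saw no number of the calculation: no energy and no distance.

In kind, the step is a halide displacement at carbon by a tertiary amine.

The drawing itself gives a few plain facts. The substrate has a ring of six atoms, one of them a nitrogen, and the ring holds one carbon-carbon double bond. N2 is that nitrogen, and it carries a propyl group. C1 is a methylene carbon bonded to Cl6 and to the carbonyl carbon of the amide. On the left both partners are neutral; on the right N2 bears a positive charge and Cl6 is a chloride anion.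

The forecaster reasoned that the barrier would have to pay for separating charge, with only the attraction inside the ion pair as an offset. It judged the tertiary nitrogen a good nucleophile. It expected the carbonyl next to C1 to help at that carbon. It guessed a barrier below that of an alkyl chloride with no carbonyl beside the carbon. The forecaster expected C1-Cl6 to stretch because charge separation would be costly, and it expected the amide hydrogen to help the chloride leave. It thought the groups on N2 would keep N2-C1 from being shorter at the transition state.

What has to be known first is the height of the barrier.

Behind both energies and geometries stands OrbMol v2, which is a neural network potential. Throughout, the measure is gas-phase electronic energy, from the partners' complex, unless noted.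

How high is it, then? The calculation returns a 29.5 kcal/mol barrier. The blind forecast of 22.0 kcal/mol for the barrier ended up 7.5 kcal/mol too low. The path was followed from a single initial conformer.

How are N2, C1 and Cl6 arranged at the saddle point? The optimised structure has an angle N2-C1-Cl6 of 171° at the transition state.

How much bonding does each changing bond carry there? GFN2-xTB provided charges and Wiberg bond orders. The computed values are a bond order of 0.38 for N2-C1 at the saddle point and a bond order of 0.48 for C1-Cl6.

That leaves the distances. Take the bond to chlorine: the computation yields C1-Cl6 measuring 1.79 Å at the reactant end of the path and C1-Cl6 at 2.33 Å at the transition state. The forecast of 2.35 Å for C1-Cl6 lay 0.02 Å too long.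

The bond to nitrogen remains to be asked about, and the computed structures have an N2-C1 separation of 1.51 Å at the product end of the path and N2-C1 at 2.03 Å at the saddle. The guess of 2.02 Å for N2-C1 turned out 0.01 Å too short. The potential aims to copy ωB97M-V with def2-TZVPD.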